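Look at the board with me, and read this step from the structures alone: `N#C[C:6]1=[C:2](c2cc(F)cc(F)c2)[O:5][C:10](=[O:3])[C:9]1=[O:7]>>N#C[C:6]([C:2](c1cc(F)cc(F)c1)=[O:5])=[C:9]=[O:7].[C-:10]#[O+:3]`. The forecaster thought that C10-C9 would be the weak bond, since it joins two adjacent carbonyl carbons.

What else can you read off the drawing? The reactant is a five-membered ring. The cyano group stands on C6 and the difluorophenyl group on C2. Two bonds break, O5-C10 and C10-C9, and both end at C10. That carbon leaves with O3. The step drawn here, read from left to right, is a loss of carbon monoxide from a furan-2,3-dione to an alpha-oxoketene.

Now think as somebody would who has only this drawing. How far would each bond stretch at the transition state? The forecaster expected C10-C9 to be clearly stretched there. The forecaster pictured O5-C10 lagging, since the departing carbon should keep contact with O5 as it slides away.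

How high would the climb be? The forecaster expected moderate heating to be enough for this step. The forecaster reasoned that the cyano group on C6 should ease the cleavage and that the difluorophenyl group on C2 should lower the barrier somewhat.

And where on the path would the transition state lie? The forecaster reasoned that both bonds should be partly broken there with neither complete, so the transition state should be central.

Now you can open the calculation. The setting, unless another is named: electronic energy, ωB97M-V/def2-TZVP//B3LYP-D3(BJ)/def2-SVP, the gas phase, with a barrier measured from the minimum at the reactant end of the path. For the step as a whole, it reports a reaction energy of 14.0 kcal/mol in electronic energy between the minima at the two ends of the path at ωB97M-V/def2-TZVP//B3LYP-D3(BJ)/def2-SVP in the gas phase. And the climb from the ring? It comes out as a barrier that comes to 28.3 kcal/mol in electronic energy above the minimum at the reactant end of the path at ωB97M-V/def2-TZVP//B3LYP-D3(BJ)/def2-SVP in the gas phase. The blind forecast of 29.0 kcal/mol for the barrier in electronic energy above the minimum at the reactant end of the path at ωB97M-V/def2-TZVP//B3LYP-D3(BJ)/def2-SVP in the gas phase was 0.7 kcal/mol too high, which counts as a hit.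

Turn next to the geometry, and take the carbon-oxygen bond. The path starts with an O5-C10 distance of 1.40 Å at the reactant end of the path. The optimised saddle point has an O5-C10 distance of 2.20 Å at the transition state. The forecast of 1.75 Å for O5-C10 was 0.45 Å too short.

What about the carbon-carbon bond? It runs from a C10-C9 distance of 1.55 Å at the reactant end of the path to a C10-C9 distance of 2.18 Å at the transition state. The forecast of 2.05 Å for C10-C9 was 0.13 Å too short, which counts as a hit.

What motion carries the molecule over the saddle point? The calculation finds a single imaginary frequency of 167i cm-1. O5-C10 makes up 30% of the stretching of the two breaking bonds in the imaginary mode, and C10-C9 makes up 70% of the stretching of the two breaking bonds in the imaginary mode.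

You need one definition for the next question: by bond order is meant the Wiberg bond order in the IAO basis, by charge the IAO charge, at B3LYP-D3(BJ)/def2-SVP. Look at the two breaking bonds in these terms. The saddle point carries an O5-C10 bond order of 0.17 at the transition state and a C10-C9 bond order of 0.28. What happens in the rest of the skeleton? There you find an O5-C2 bond order of 1.67, a C9-C6 bond order of 1.38 and a C6-C2 bond order of 1.09.

Now follow the charge on the departing carbon. C10 carries a charge of 0.47 e on C10 at the reactant end of the path, and then a charge of 0.25 e on C10 at the transition state. Its neighbour in the ring shows a charge of -0.30 e on O5 at the reactant end of the path, and then a charge of -0.40 e on O5 at the transition state.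

How far have the breaking bonds come by this point? O5-C10 has made 83% of its change in bond order, and C10-C9 has made 68% of its change in bond order. The forecaster's guess that O5-C10 would lag does not hold: by this measure it leads. The two breaking bonds have made 76% of their change in bond order on average. On the place of the saddle point along the path: the blind forecast that the transition state would be central does not hold: the transition state is late.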